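Start at the reactant end of the path, where every bond stands as drawn and the lactone ring is shut. The step as drawn reads `O=[N+]([O-])c1ccc([C@@:4]2(C(F)(F)F)[CH2:9][C:6](=O)[O:7]2)cc1>>O=[C:6]=[CH2:9].O=[N+]([O-])c1ccc([C:4](C(F)(F)F)=[O:7])cc1`. The step drawn here, read from left to right, is a [2+2] cycloreversion of a beta-lactone to a ketene and a carbonyl compound.

The reactant is `O=[C:6]1[CH2:9][C@@:4](c2ccc([N+](=O)[O-])cc2)(C(F)(F)F)[O:7]1`, and its ring has four atoms, which run C4, C9, C6, O7 and back to C4. Take those atoms one at a time, the way you would check a drawing at the bench. C4 carries no hydrogen. Besides its ring neighbours C9 and O7, it bears a trifluoromethyl group and a phenyl ring, and that phenyl ring carries a nitro group para to C4. C4 is also the one stereocentre in the molecule. C9 is a plain methylene carbon between C4 and C6, with two hydrogens on it. C6 is the carbonyl carbon of the lactone: it holds its oxygen outside the ring by a double bond and is joined to the ring oxygen O7 by a single bond. O7 is the ester oxygen, bonded to C6 and C4.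

Now the changes. C9-C4 breaks. O7-C6 breaks. These two ring bonds share no atom and stand on opposite sides of the ring. C9-C6 rises to a double bond. C4-O7 rises to a double bond. Nothing new is joined here: all four bonds are already ring bonds in the reactant.

The ring therefore comes apart into two fragments. One holds C6 and C9: this is the ketene `[CH2:9]=[C:6]=O`, with the carbonyl oxygen of the lactone still on C6 and the two hydrogens still on C9. The other holds C4 and O7: this is the carbonyl compound `[O:7]=[C:4](c1ccc([N+](=O)[O-])cc1)C(F)(F)F`, in which O7 is now the carbonyl oxygen. C4 keeps the trifluoromethyl group and the nitrophenyl ring, has three neighbours, and is a stereocentre no longer. The nitro group, with its formal charges, is untouched, and so are the bonds of the trifluoromethyl group and of the phenyl ring. One molecule goes in at this end of the path, and two come out at the other.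

Counted from the minimum at the reactant end of the path, the energies are electronic, at B3LYP-D3(BJ)/def2-SVP in the gas phase; how far a bond has come is measured by the share made of its change in Wiberg bond order from end to end of the path. The barrier comes to 53.1 kcal/mol, the reaction energy to +25.8 kcal/mol. The saddle point in numbers: C9-C4 2.12 Å (bond order 0.40) and O7-C6 1.92 Å (bond order 0.33). The 143 steps of its class, computed alike, have a median of 62% for how far the two breaking bonds have come at the saddle point, and eight of ten lie between 55% and 68%; here it is 63% on the mean: this step lies inside that span. Of these steps the half with a reaction energy of +25.4 kcal/mol or under has its saddle points at a median of 57%, the other half at 65%: in this class the bonds have come less far at the saddle points of the less uphill steps; this step is of the more uphill half. Three classes computed alike, in the order of their median reaction energies, each with that median and with the median of how far the bonds have come at its saddle points: 223 steps of the kind a 1,3-dipolar cycloaddition of a nitrone to an alkyne: -43.3 kcal/mol, 31%; 43 steps of the kind a retro-Diels-Alder loss of an alkene from a bicyclooctadiene to an arene: -10.3 kcal/mol, 50%; this step's own class, 143 steps: +25.4 kcal/mol, 62%. A next step of this step's class has 7 points to allow for around the class's median: eight of ten or more of its steps keep within that; less far the less uphill that next step is.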